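`FC(F)(F)[C:4]#[N+:8][O-:7].COC(=O)[C:3](F)=[CH2:1]`

Let us walk through a ring closure, and you start where you always start, with the bonds. Two new bonds have to be made: C4-C1 forms, and O7-C3 forms. No bond is drawn as broken outright. The triple bond C4-N8 drops to a double bond, and the double bond C1-C3 drops to a single bond.

Here are the two molecules. The first is `FC(F)(F)[C:4]#[N+:8][O-:7]`, in which C4 carries the trifluoromethyl group, N8 holds a formal positive charge and O7 a formal negative one. The second is `COC(=O)[C:3](F)=[CH2:1]`, an alkene whose C1 is a plain methylene end, while C3 bears both a fluorine and the methyl ester group. What do you get when both new bonds are in place? You get `COC(=O)[C@:3]1(F)[O:7][N:8]=[C:4](C(F)(F)F)[CH2:1]1`. Count the ring in that drawing: C3, O7, N8, C4 and C1, five atoms, with the double bond left between N8 and C4.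

Look at the two ends of the alkene once more. C1 meets carbon, C3 meets oxygen. These are two different kinds of bond, made at two differently substituted carbons, so there are things to ask. Do the two bonds change side by side, or one after the other? Where on the path does the transition state lie? How high is the climb?

To follow the path you need two conventions. For the bonds, bond orders are Wiberg bond orders in the IAO basis. For the energies, energies are given in electronic energy at B3LYP-D3(BJ)/def2-SVP in the gas phase, unless something else is named, and a barrier is counted from the complex of the two partners.

Now go to the reactant end of the path and look at the two gaps that must close, the carbon-carbon one and the oxygen-carbon one. The calculation places the atoms as follows: at 1% of the stretch of the path in which the bonds change the electronic energy at B3LYP-D3(BJ)/def2-SVP in the gas phase is 8.6 kcal/mol above the complex of the two partners, with C4-C1 at 2.52 Å (bond order 0.07), O7-C3 at 2.79 Å (0.03). Keep both distances and both bond orders in mind; you will want them again in a moment.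

Where is the top of the hill? In the computed path, the transition state lies at 24% of the stretch of the path in which the bonds change.

Next, move on past the top to the middle of the stretch. What do you look at there? The same two gaps, and the energy beside them. In the optimised path, at 51% of the stretch of the path in which the bonds change the electronic energy at B3LYP-D3(BJ)/def2-SVP in the gas phase is 0.3 kcal/mol below the complex of the two partners, with C4-C1 at 1.73 Å (bond order 0.79), O7-C3 at 2.33 Å (0.37). Set each pair of values beside those you kept from the reactant end, and see for yourself what each of the two contacts has done.

That brings you to the question of sequence, and it has a definite answer: along the path C4-C1 changes before O7-C3.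

What remains is the height of the climb. The path itself has a 13.0 kcal/mol barrier in electronic energy above the complex of the two partners at B3LYP-D3(BJ)/def2-SVP in the gas phase. Does a second method on the same geometries tell you something else? With it the saddle point shows a 15.5 kcal/mol barrier in electronic energy above the complex of the two partners at ωB97M-V/def2-TZVP//B3LYP-D3(BJ)/def2-SVP in the gas phase.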